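In `CCC[NH2+:4][BH3-:6].C[N:9]=[CH2:1]>>CCC[NH:4][BH2:6].C[NH:9][CH3:1]`, two bonds have to be made, H4-N9 and H6-C1, and two have to be broken, H4-N4 and B6-H6. The step drawn here, read from left to right, is a transfer of two hydrogens from an amine borane to an imine. The amine borane on the left carries a propyl group on N4, with a formal positive charge on N4 and a formal negative charge on B6. The imine carries a methyl group on N9 and has a methylene end at C1. H4 passes from N4 to N9, H6 passes from B6 to C1, and C1-N9 drops to a single bond.

The saddle point of this step and the minima on both sides were optimised at B3LYP-D3(BJ)/def2-SVP, and every other level named here is a single point on those structures. Two questions stand open. How high is the saddle point, and what energy separates the two sides? And how far do these two numbers differ from one level to the next?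

Unless the sentence names something else, read every energy as electronic energy at B3LYP-D3(BJ)/def2-SVP in the gas phase and every barrier as measured from the separated molecules. For the level of the geometry itself, the calculation gives a barrier of 5.4 kcal/mol above the separated molecules, in electronic energy at B3LYP-D3(BJ)/def2-SVP in the gas phase. Across the whole step there is a reaction energy that comes to -29.7 kcal/mol between the separate, relaxed molecules of the two sides, in electronic energy at B3LYP-D3(BJ)/def2-SVP in the gas phase.

The first single point has a barrier of 8.3 kcal/mol above the separated molecules, in electronic energy at B3LYP-D3(BJ)/6-31G(d)//B3LYP-D3(BJ)/def2-SVP in the gas phase. The two sides are separated by a reaction energy that comes to -28.2 kcal/mol between the separate, relaxed molecules of the two sides, in electronic energy at B3LYP-D3(BJ)/6-31G(d)//B3LYP-D3(BJ)/def2-SVP in the gas phase. With B3LYP-D3(BJ)/def2-SVP as the reference, B3LYP-D3(BJ)/6-31G(d)//B3LYP-D3(BJ)/def2-SVP gives a barrier, counted from the separated molecules, that is 2.9 kcal/mol higher, in electronic energy in the gas phase.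

The next single point has a barrier of 7.5 kcal/mol above the separated molecules, in electronic energy at ωB97X-D/def2-SVP//B3LYP-D3(BJ)/def2-SVP in the gas phase. For the step as a whole it has a reaction energy that comes to -31.7 kcal/mol between the separate, relaxed molecules of the two sides, in electronic energy at ωB97X-D/def2-SVP//B3LYP-D3(BJ)/def2-SVP in the gas phase. With B3LYP-D3(BJ)/def2-SVP as the reference, ωB97X-D/def2-SVP//B3LYP-D3(BJ)/def2-SVP gives a barrier, counted from the separated molecules, that is 2.1 kcal/mol higher, in electronic energy in the gas phase.

Three levels remain, and they share one basis set among themselves. The hybrid level PBE0-D3(BJ)/def2-TZVP comes next, with a barrier of 7.1 kcal/mol above the separated molecules, in electronic energy at PBE0-D3(BJ)/def2-TZVP//B3LYP-D3(BJ)/def2-SVP in the gas phase. Its figure for the two sides is a reaction energy that comes to -29.1 kcal/mol between the separate, relaxed molecules of the two sides, in electronic energy at PBE0-D3(BJ)/def2-TZVP//B3LYP-D3(BJ)/def2-SVP in the gas phase. With B3LYP-D3(BJ)/def2-SVP as the reference, PBE0-D3(BJ)/def2-TZVP//B3LYP-D3(BJ)/def2-SVP gives a barrier, counted from the separated molecules, that is 1.7 kcal/mol higher, in electronic energy in the gas phase.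

Then comes M06-2X/def2-TZVP, which yields a barrier of 12.8 kcal/mol above the separated molecules, in electronic energy at M06-2X/def2-TZVP//B3LYP-D3(BJ)/def2-SVP in the gas phase. The same single points yield a reaction energy that comes to -29.9 kcal/mol between the separate, relaxed molecules of the two sides, in electronic energy at M06-2X/def2-TZVP//B3LYP-D3(BJ)/def2-SVP in the gas phase. With B3LYP-D3(BJ)/def2-SVP as the reference, M06-2X/def2-TZVP//B3LYP-D3(BJ)/def2-SVP gives a barrier, counted from the separated molecules, that is 7.4 kcal/mol higher, in electronic energy in the gas phase.

The series closes with ωB97M-V/def2-TZVP, where the saddle point comes out with a barrier of 14.4 kcal/mol above the separated molecules, in electronic energy at ωB97M-V/def2-TZVP//B3LYP-D3(BJ)/def2-SVP in the gas phase. Between the two sides this level has a reaction energy that comes to -28.7 kcal/mol between the separate, relaxed molecules of the two sides, in electronic energy at ωB97M-V/def2-TZVP//B3LYP-D3(BJ)/def2-SVP in the gas phase. With B3LYP-D3(BJ)/def2-SVP as the reference, ωB97M-V/def2-TZVP//B3LYP-D3(BJ)/def2-SVP gives a barrier, counted from the separated molecules, that is 9.0 kcal/mol higher, in electronic energy in the gas phase.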